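Student: Can you take me through this step, `[S-]/[C:1]([NH+:2]1CCC1)=[N:4]\c1ccccc1.[OH2:8]>>S=[C:1]([N:2]1CCC1)[NH:4]c1ccccc1.[OH2:8]`, from the drawing to the barrier?

Tutor: Gladly, and we begin with the bonds. H2-O8 and N4-H8 form, while H2-N2 and O8-H8 break. As drawn, from left to right, this step is a proton transfer step of an addition of a nitrogen nucleophile to a heterocumulene (the proton moves in the zwitterion over one relay molecule). Partner A is `[S-]/[C:1](=[N:4]\c1ccccc1)[NH+:2]1CCC1`, which bears C1, N2, N4 and H2, and partner B is `[OH2:8]`, which bears H8 and O8.

Now read the drawing closely. H2 sits on N2, which carries the formal positive charge, and C1 carries the negatively charged sulfur. N4 is double-bonded to C1 and bears the phenyl group. The ring in partner A has four atoms. Partner B hands H8 to N4 and takes H2 from N2, so O8 ends up bonded to a new hydrogen.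

That leaves several things open. How long are the four bonds at the saddle point? How far has each one come? Where between the two ends does the saddle point lie? Which partner gives up electrons? How high is the climb, and where does it end?

Start with the lengths. The two bonds that break begin as H2-N2 measuring 1.04 Å at the reactant end of the path and O8-H8 measuring 0.99 Å. The saddle point shows lengths of 1.49 Å for H2-O8 and 1.18 Å for N4-H8 and 1.11 Å for H2-N2 and 1.34 Å for O8-H8 at the transition state.

We need a yardstick now: the charges are IAO charges and the bond orders are of Wiberg's kind, in the IAO basis, at B3LYP-D3(BJ)/ma-def2-SVP (with p functions on hydrogen). Take H8, the hydrogen moving to N4. O8-H8 stands at 55% of its change in bond order at the transition state, and N4-H8 stands at 57% of its change in bond order. N4-H8 and O8-H8 are about equally far along at the transition state. Now take H2, the hydrogen moving to O8. H2-N2 stands at 19% of its change in bond order at the transition state, and H2-O8 stands at 21% of its change in bond order. Set the two hydrogens side by side: O8-H8 is further along than H2-N2 at the transition state, and N4-H8 is further along than H2-O8 at the transition state.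

Where does that place the saddle point? The four forming and breaking bonds have made 38% of their change in bond order on average at the transition state, and this is an early transition state.

Next, follow the electrons between the partners: partner A has given up 0.25 e of charge at the transition state, and partner B has taken up 0.25 e of charge at the transition state.

Now to the energies: the setting, unless another is named: electronic energy, ωB97M-V/def2-TZVP//B3LYP-D3(BJ)/ma-def2-SVP (with p functions on hydrogen), a conductor-like polarizable continuum model of water, with a barrier measured from the complex of the two partners; the geometries were optimised in that medium too. What does it cost to bend each partner into its shape at the saddle point? The electronic distortion energy of partner A at B3LYP-D3(BJ)/ma-def2-SVP (with p functions on hydrogen) in a conductor-like polarizable continuum model of water, 5.6 kcal/mol, is smaller than that of partner B, 40.1 kcal/mol. Once bent, the two partners meet with an electronic interaction energy of -44.2 kcal/mol between the two distorted partners at the transition state at B3LYP-D3(BJ)/ma-def2-SVP (with p functions on hydrogen) in a conductor-like polarizable continuum model of water.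

How high, then, is the climb? The calculation gives a barrier of 12.7 kcal/mol above the complex of the two partners, in electronic energy at ωB97M-V/def2-TZVP//B3LYP-D3(BJ)/ma-def2-SVP (with p functions on hydrogen) in a conductor-like polarizable continuum model of water. And where does the step end? It ends with a reaction energy that comes to -13.7 kcal/mol between the minima at the two ends of the path, in electronic energy at ωB97M-V/def2-TZVP//B3LYP-D3(BJ)/ma-def2-SVP (with p functions on hydrogen) in a conductor-like polarizable continuum model of water.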